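Look at the left side of `COC(OC)[C@:8]1(OC)[CH:2]=[CH:6][C:1]1=O>>COC(OC)/[C:8](OC)=[CH:2]\[CH:6]=[C:1]=O`. The ring is four-membered: C1, C6, C2 and C8. C8 is the saturated corner, and it carries a methoxy group and a dimethoxymethyl group. C1 carries the carbonyl oxygen and is bonded to C8 on one side and C6 on the other. C2 and C6 each hold one hydrogen and share the ring double bond.

Now we read across to the right side. C1-C8 breaks, and the chain is open. C2-C8 rises to a double bond, and the methoxy group now stands on a doubly bonded carbon. C6-C2 drops to a single bond. C1-C6 rises to a double bond, and C1 ends up with two double bonds, one to C6 and one to oxygen. As drawn, from left to right, this step is an electrocyclic ring opening of a cyclobutenone to a vinylketene.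

We have three questions for the board. How high is the saddle point? What energy separates the two sides? And how far do those two numbers differ from one level to the next?

The saddle point and the minima on both sides are optimised at B3LYP-D3(BJ)/def2-SVP, and every other level here is a single point on those structures. For the numbers, what follows is electronic energy at B3LYP-D3(BJ)/def2-SVP in the gas phase wherever nothing else is named, with each barrier counted from the reactant at its lowest located minimum. The calculation finds a 24.5 kcal/mol barrier in electronic energy above the reactant at its lowest located minimum at B3LYP-D3(BJ)/def2-SVP in the gas phase. Across the two sides we get a reaction energy in electronic energy between the separate, relaxed molecules of the two sides at B3LYP-D3(BJ)/def2-SVP in the gas phase that comes to -7.5 kcal/mol.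

Now the other levels, one name at a time. The first set of single points gives a 27.0 kcal/mol barrier in electronic energy above the reactant at its lowest located minimum at M06-2X/def2-TZVP//B3LYP-D3(BJ)/def2-SVP in the gas phase. For the two sides it gives a reaction energy in electronic energy between the separate, relaxed molecules of the two sides at M06-2X/def2-TZVP//B3LYP-D3(BJ)/def2-SVP in the gas phase that comes to -6.9 kcal/mol. Going from B3LYP-D3(BJ)/def2-SVP to M06-2X/def2-TZVP//B3LYP-D3(BJ)/def2-SVP, in electronic energy in the gas phase, raises the barrier, counted from the reactant at its lowest located minimum, by 2.5 kcal/mol.

Next on our list, the saddle point carries a 25.6 kcal/mol barrier in electronic energy above the reactant at its lowest located minimum at PBE0-D3(BJ)/def2-TZVP//B3LYP-D3(BJ)/def2-SVP in the gas phase. For the two sides we now have a reaction energy in electronic energy between the separate, relaxed molecules of the two sides at PBE0-D3(BJ)/def2-TZVP//B3LYP-D3(BJ)/def2-SVP in the gas phase that comes to -5.3 kcal/mol. Going from B3LYP-D3(BJ)/def2-SVP to PBE0-D3(BJ)/def2-TZVP//B3LYP-D3(BJ)/def2-SVP, in electronic energy in the gas phase, raises the barrier, counted from the reactant at its lowest located minimum, by 1.1 kcal/mol.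

At the end of our list, the saddle point carries a 29.0 kcal/mol barrier in electronic energy above the reactant at its lowest located minimum at ωB97X-D/6-311+G(d,p)//B3LYP-D3(BJ)/def2-SVP in the gas phase. The two sides come with a reaction energy in electronic energy between the separate, relaxed molecules of the two sides at ωB97X-D/6-311+G(d,p)//B3LYP-D3(BJ)/def2-SVP in the gas phase that comes to -3.5 kcal/mol. Going from B3LYP-D3(BJ)/def2-SVP to ωB97X-D/6-311+G(d,p)//B3LYP-D3(BJ)/def2-SVP, in electronic energy in the gas phase, raises the barrier, counted from the reactant at its lowest located minimum, by 4.5 kcal/mol.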